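`C[C@@H:2]1[CH:6]=[C:1](F)[CH2:9][S:4]1(=O)=O>>C/[CH:2]=[CH:6]/[C:1](F)=[CH2:9].O=[S:4]=O`

`CC(=O)[C:1]1=[CH:6][C@H:2](C)[S:4](=O)(=O)[CH2:9]1>>CC(=O)[C:1](/[CH:6]=[CH:2]/C)=[CH2:9].O=[S:4]=O`

One class holds both reactions shown: taken from left to right as drawn, either one is a cheletropic loss of sulfur dioxide from a 3-sulfolene to a diene.

Both reactions share one skeleton and one set of labelled atoms, and their bond changes are identical. On the left of each stands a single molecule: a five-membered ring of four carbons and one sulfur, with two oxygens on the sulfur and one double bond in the ring. On the right of each stand two molecules: an open-chain diene and sulfur dioxide.

Bonds, for both: C2-S4 breaks and C9-S4 breaks, so the ring is gone and S4 stands in sulfur dioxide. C2-C6 rises to a double bond, C1-C9 rises to a double bond, and C6-C1 drops to a single bond.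

The changed group is the one on C1. The fluoro member has a fluorine atom there; the acetyl member has an acetyl group, attached through its carbonyl carbon. On the left, C1 is a ring carbon, double-bonded to C6 and singly bonded to C9. On the right, C1 is an inner diene carbon, double-bonded to C9 and singly bonded to C6. In both members, then, the group sits directly on an atom whose bonds change, on both sides of the reaction. C2 and S4 each lie two bonds from C1.

The same structures, those optimised in the gas phase, are used in both media; for both members the reaction energy is taken between the separate, relaxed molecules of the two sides, right-hand side less left-hand side; reaction energies are ranked with their signs, the more negative being the lower, and not ranked at 1.0 kcal/mol or less apart; the level B3LYP-D3(BJ)/def2-SVP and electronic energy are common to the four reaction energies.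

In the gas phase the fluoro member shows a reaction energy of 3.5 kcal/mol, the acetyl member one of 10.8 kcal/mol; the two differ by 7.3 kcal/mol, with the fluoro member the lower.

In a conductor-like polarizable continuum model of toluene, 4.9 kcal/mol is computed as the reaction energy of the fluoro member, 13.0 kcal/mol as that of the acetyl member; the difference comes to 8.1 kcal/mol, and the lower value belongs to the fluoro member.

The acetyl member's reaction energy less the fluoro member's equals the energy of an exchange on paper, in which the acetyl member's reaction runs forwards and the fluoro member's backwards.

From the gas phase to the conductor-like model of toluene, +1.4 kcal/mol is the shift of the fluoro member's reaction energy and +2.2 kcal/mol that of the acetyl member's; that takes the difference from +7.3 kcal/mol to +8.1 kcal/mol: a change of 0.8 kcal/mol.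

From 286 reactions of this class 406 pairs were formed and counted: the median shift of a reaction energy is 1.7 kcal/mol in size, the median change of a difference 0.3 kcal/mol; eight in ten differences change by 0.5 kcal/mol or less; for the 299 pairs that can be ranked in the gas phase, the ranking in the conductor-like model of toluene is the same in 290, reversed in none and too close to call in 9; this pair is one of the pairs counted for the class.

If a pair is a new one of this class, the difference in the conductor-like model of toluene can be put equal to the one in the gas phase, a rule that is off by 0.5 kcal/mol or less eight times out of ten; the lower member stays the lower in 290 of 299 pairs that can be ranked; a difference changes by 0.3 kcal/mol in the median, a reaction energy on its own shifts by 1.7 kcal/mol: at least twice as much; whether the continuum model is right in itself, these counts do not say.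

For this pair the rule is off by 0.8 kcal/mol, a miss outside the 0.5 kcal/mol that covers eight pairs in ten; the ranking is the same both times: the fluoro member lies lower in the gas phase and in the conductor-like model of toluene.

How often such an estimate holds was counted on some computed cases of the class; for further cases it may hold less often.

The gas-phase reaction energies are better taken from ωB97M-V/def2-TZVP, which on the same geometries gives +13.1 kcal/mol for the fluoro member and +20.2 kcal/mol for the acetyl member.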